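`C[Si:6](C)(C)[C@@H:4]1[CH:3]=[CH:8][CH:9]=[C:2]1Cl`

One bond has to be made, Si6-C3, and one has to be broken, Si6-C4, and you can read both off the reaction as drawn: `C[Si:6](C)(C)[C@@H:4]1[CH:3]=[CH:8][CH:9]=[C:2]1Cl>>C[Si:6](C)(C)[C@H:3]1[CH:4]=[C:2](Cl)[CH:9]=[CH:8]1`. As drawn, from left to right, this step is a [1,5]-sigmatropic shift of a silyl group around a cyclopentadiene ring.

What does the reactant look like? It is a ring of five carbons, running C4, C3, C8, C9, C2 and back to C4. C4 is the one saturated ring atom, and it bears a hydrogen and the trimethylsilyl group, attached through Si6, which carries three methyl groups. The two ring double bonds are C3-C8 and C9-C2. C2 bears the chlorine, and C3, C8 and C9 each bear a hydrogen. So C4 has two ring neighbours: C2 with its chlorine, and C3 with its hydrogen.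

Which of them receives the silicon? As drawn, C3 does: Si6 is lost from C4, and the new bond runs from Si6 to C3. And the double bonds of the ring? C3-C8 drops to a single bond, and C9-C2 drops to a single bond. C4-C2 rises to a double bond, and C8-C9 rises to a double bond. The chlorine stays on C2 and no ring bond is broken, so the ring keeps its five carbons. In the product, C3 is the saturated ring atom, bearing its hydrogen and the trimethylsilyl group, and C4, with its hydrogen alone, is now a carbon of a double bond.

Counted from the reactant at its lowest located minimum: electronic energies, gas phase, geometries from B3LYP-D3(BJ)/def2-SVP throughout. Between M06-2X/def2-TZVP and ωB97M-V/def2-TZVP this step's barrier moves by +0.9 kcal/mol: from 13.0 kcal/mol to 13.9 kcal/mol. For that change the class's median is +1.0 kcal/mol over 212 steps computed alike; eight of ten lie between +0.7 kcal/mol and +1.1 kcal/mol; this step lies inside that span. In eight of ten or more of these steps the class's median, added to the barrier at M06-2X/def2-TZVP, gave the barrier at ωB97M-V/def2-TZVP to within 0.3 kcal/mol: on a next step of the class computed alike allow for that much. Held against this step: the sum, 14.0 kcal/mol, lies 0.1 kcal/mol from the barrier at ωB97M-V/def2-TZVP, 13.9 kcal/mol: inside the allowance.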